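`C1[C@H]([CH3:8])[C-:7]=[O+:4]1`

A: Three atoms make up the ring in which bonds form and break: C7, C8 and H8. The reactant is `C1[C@H]([CH3:8])[C-:7]=[O+:4]1`, a four-membered ring holding O4 and C7, with formal charges drawn on both. The methyl carbon C8 hangs on the ring carbon next to C7.

B: And the product?

A: `C1[C@@H]2[CH2:8][C@@H:7]2[O:4]1`. C8-H8 breaks, C7-H8 forms and C8-C7 forms. A cyclopropane is now fused onto the oxygen ring, and the formal charges are gone.

B: So C7 takes both the hydrogen and the carbon that held it. C7 and C8 share a neighbour, so the new carbon-carbon bond closes a small carbocycle. What about O4-C7?

A: It is drawn double in the reactant and single in the product, so O4-C7 drops to a single bond. My questions for the saddle point: how long are the three sides of the triangle, and where does H8 sit between its two carbons?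

The data set of Grambow, Pattanaik and Green reports no path followed down from this saddle point; it checked that the motion of the imaginary mode fits the bonds that change. The saddle point and the energies at B97-D3/def2-mSVP are the set's: electronic energies in the gas phase, each side as the set optimised it. Ours, at B3LYP-D3(BJ)/def2-SVP on the set's geometries, are the bond orders (Wiberg, IAO basis), the IAO charges and any energy named at that level. The direction told here is the opposite of the one that the set lists, and the barrier at the set's level is counted from the set's own energies of the saddle point and of the side told here as the reactant.

B: The geometry, then.

A: The optimised saddle point has 1.41 Å for C8-H8 and 1.31 Å for C7-H8 and 1.98 Å for C8-C7 at the transition state.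

B: What are the references for these lengths?

A: For the hydrogen, the optimised structures show C8-H8 measuring 1.10 Å in the reactant and C7-H8 measuring 1.09 Å in the product. For the two carbons, the closed ring has C8-C7 measuring 1.50 Å.

B: Lengths are one gauge. How far has each bond come in bond order?

A: In shares of the change: C8-H8 has made 61% of its change in bond order at the transition state, C7-H8 has made 58% of its change in bond order, and C8-C7 has made 52% of its change in bond order.

B: And the two bonds that C7 receives, side by side?

A: On those, the bond order of C7-H8 at the transition state, 0.55, and that of C8-C7, 0.52, are about the same. The oxygen bond shows an O4-C7 bond order of 1.13 at the transition state.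

B: Which side does the saddle point look like?

A: Averaged, the three forming and breaking bonds have made 57% of their change in bond order on average, and the saddle point is central.

B: Does H8 carry notable charge in the triangle?

A: The analysis has H8 with a charge of 0.13 e in the reactant and H8 with a charge of 0.17 e at the transition state.

B: What does the imaginary mode say about the motion?

A: There is a single imaginary frequency of 1232i cm-1.

B: Now the energies. How high is the climb?

A: The calculation finds a barrier of 27.2 kcal/mol above the reactant.

B: How do the two sides compare?

A: Closing the cyclopropane comes with a reaction energy that comes to -23.9 kcal/mol.

B: And the way back?

A: Reopening the ring faces a reverse barrier of 51.2 kcal/mol above the product.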